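`N#CCC(=O)[N:1]=[S@@:4](c1ccccc1)[CH2:8][CH3:6]`

Make H6-N1, break H6-C6 and C8-S4: those are the bonds to find in `N#CCC(=O)[N:1]=[S@@:4](c1ccccc1)[CH2:8][CH3:6]>>[CH2:6]=[CH2:8].N#CCC(=O)[NH:1][S:4]c1ccccc1`.

As drawn, from left to right, this step is a syn elimination of a sulfilimine over five centres, the nitrogen taking the beta hydrogen, giving an alkene and a sulfenamide.

What do you have on the left? One molecule, the sulfilimine. Its sulfur, S4, carries three partners as drawn: a phenyl ring, an ethyl group bound through C8, and N1, joined to S4 by a double bond. The drawing also marks S4 as a stereocentre. C8 is the methylene carbon of the ethyl group, with two hydrogens and C6 beside S4. C6 is the methyl end, and H6 is one of its three hydrogens. N1 carries an acyl group: a carbonyl carbon bound to N1, then a methylene carbon, then the cyano group.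

And on the right? Two molecules. One is ethene, made of C6 and C8, each with two hydrogens; C6-C8 rises to a double bond. The other is the sulfenamide, which holds N1, S4 and the whole acyl group.

Where has H6 gone? It passes from C6 to N1, and N1 bears three partners on this side: the former H6, the carbonyl carbon and S4. What remains at S4? Two partners, the phenyl ring and N1, and the nitrogen-sulfur bond is drawn single. Is S4 still marked as a stereocentre? On the right, the drawing gives it no such mark.

The two levels differ in how the energy is computed, not in the structures: the geometries are those of B3LYP-D3(BJ)/def2-SVP; each reaction energy is taken between the separate, relaxed molecules of the two sides; all energies are electronic energies in the gas phase.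

The reaction energy of this step is -3.9 kcal/mol at B3LYP/def2-SVP, 0.4 kcal/mol at B3LYP-D3(BJ)/def2-SVP: the reaction energy shifts by +4.3 kcal/mol; the reaction energy's sign turns between the two levels.

For this class (39 counted steps), the median shift is +6.6 kcal/mol, with eight of ten between +5.8 kcal/mol and +9.8 kcal/mol; among those counted, this step lies under that span.

As to a further step of the class, its reaction energy at B3LYP/def2-SVP plus 6.6 kcal/mol stands for the one at B3LYP-D3(BJ)/def2-SVP, usually to within 3.2 kcal/mol, as far as that span reaches from the median; that margin is on the change of level alone.

For this step the rule yields -3.9 kcal/mol plus 6.6 kcal/mol, that is 2.7 kcal/mol; the value computed at B3LYP-D3(BJ)/def2-SVP is 0.4 kcal/mol; the difference, 2.3 kcal/mol, is inside the margin; since the margin is the span's longer side, a step beyond the end nearer the median can still lie inside it.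

How often such an estimate holds was counted on some computed cases of the class; for further cases it may hold less often.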